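The bonds that have to be made and broken are named by the atom labels of the reaction `[H]/[N:9]=[CH:2]/[C:3](C)=[C:4]=[NH:1].O=[CH:6]O>>[H]/[N:1]=[C:4]([C:6](=O)O)/[C:3](C)=[CH:2]\[NH2:9]`. In this step, as in every member of its class, a carbon-carbon bond forms, a hydrogen-nitrogen bond forms, a carbon-hydrogen bond breaks, a carbon-carbon single bond becomes a double bond, a carbon-carbon double bond becomes a single bond and a carbon-nitrogen double bond becomes a single bond; the members are steps that start from two molecules, all from a public data set and recomputed here. The sorting looks at the changing bonds and at which of them share an atom, at nothing beyond in the molecules; the members hold up to 9 non-hydrogen atoms. One molecule, `[H]/[N:9]=[CH:2]/[C:3](C)=[C:4]=[NH:1]`, is an open chain. N9 bears a hydrogen and is double-bonded to C2; C2 bears a hydrogen of its own and is joined to C3; C3 carries a methyl group and is double-bonded to C4; and C4 is double-bonded to N1, which bears one hydrogen. The chain is an imine joined at C3 to a ketenimine. The other molecule is formic acid, `O=[CH:6]O`, in which C6 bears the carbonyl oxygen, the hydroxyl group and the hydrogen H6. C6-C4 forms, joining the acid carbon to the central carbon of the ketenimine. C6-H6 breaks and N9-H6 forms in the same step, which moves H6 from C6 to N9. N9-C2 drops to a single bond, C3-C2 rises to a double bond and C4-C3 drops to a single bond. At the saddle point six of the seven named atoms, C6, C4, C3, C2, N9 and H6, form a ring, and N1 lies outside it. In the product C4 bears the carboxylic acid group, and N9 is an amino nitrogen on C2 that holds two hydrogens, the former H6 among them. Measured from the separated molecules, the two barriers share one level, B3LYP-D3(BJ)/def2-SVP in the gas phase, which also gave geometries and harmonic frequencies; in this class two molecules meet at the saddle point. To the electronic barrier is added the change in zero-point energy, the energy that a molecule's vibrations keep even at absolute zero. This step has an electronic barrier of 23.7 kcal/mol; with zero-point energy it stands at 22.1 kcal/mol: a correction of -1.6 kcal/mol. 48 of this class's steps give a median correction of -1.2 kcal/mol; their middle four fifths span -2.0 kcal/mol to -0.3 kcal/mol; the step told here lies inside that range. For a further step of the class: its electronic barrier less 1.2 kcal/mol, margin 0.9 kcal/mol: enough in at least four of five counted steps. 23.7 kcal/mol less 1.2 kcal/mol leaves 22.5 kcal/mol; computed: 22.1 kcal/mol; the gap, 0.4 kcal/mol, lies inside the margin. This step's electronic barrier is better taken from ωB97M-V/def2-TZVP, which on the same geometries gives 31.1 kcal/mol.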